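Which bonds have to be made and broken in `C[C:9](C)=[CH:4]N.[H]/N=[C:8](\C)[NH2:6]>>[H]/N=[C:8](\C)[C@H:4](N)[C:9](C)(C)[NH2:6]`, and what barrier does that step carry? A carbon-carbon bond forms, a carbon-nitrogen bond forms, a carbon-nitrogen bond breaks and a carbon-carbon double bond becomes a single bond: this pattern the step shares with the other members of its class, steps that start from two molecules, all from a public data set, all recomputed alike. Membership goes by the changing bonds and by which of them share an atom, not by what else the molecules bear; the largest member has 10 non-hydrogen atoms.

C8-C4 and N6-C9 have to be made, C8-N6 has to be broken, and C9-C4 drops to a single bond. The molecule with the carbon-carbon double bond is an enamine: C4 bears one hydrogen and an amino group, and C9, at the other end of the double bond, bears two methyl groups and no hydrogen. The other molecule is an amidine: C8 bears a methyl group, a double bond to an imine nitrogen that carries one hydrogen, and a single bond to the amino nitrogen N6, which carries two hydrogens. At the saddle point the reacting atoms C4, C8, N6 and C9 form a ring of four atoms. The product `[H]/N=[C:8](\C)[C@H:4](N)[C:9](C)(C)[NH2:6]` has C4 joined to C8 and C9 joined to N6: C4 is now a singly bonded carbon with one hydrogen, its amino group and a configuration fixed in the drawing, C9 bears an amino group beside its two methyl groups, and C8 has one nitrogen left.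

Geometries from B3LYP-D3(BJ)/def2-SVP; on them electronic energies in the gas phase, barriers from the separated molecules. This step's barrier is 61.5 kcal/mol at B3LYP/def2-SVP and 53.0 kcal/mol at B3LYP-D3(BJ)/def2-SVP: it moves by -8.5 kcal/mol. That move has a median of -7.1 kcal/mol in its class (217 steps computed alike) and runs from -9.3 kcal/mol to -5.9 kcal/mol in eight of ten: this step lies inside that span. The rule to carry over to a next step of this class computed alike: barrier at B3LYP/def2-SVP plus the class's median gives the barrier at B3LYP-D3(BJ)/def2-SVP, within 2.2 kcal/mol for eight of ten or more of the steps counted. Taken as it is, this step's barrier at B3LYP/def2-SVP misses the one at B3LYP-D3(BJ)/def2-SVP by 8.5 kcal/mol; adding the median gives 54.4 kcal/mol and leaves 1.4 kcal/mol: within the allowance. This step belongs to the 217 steps counted.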